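A: Take `N/[N:2]=[N:4]/[CH2:5][C:3](N)=O>>N[N:2]([N:4]=[CH2:5])[C:3](N)=O`. The forecaster thought of a shift of the carbamoyl group on seeing it. C3 would leave C5 and attach to N2, with the reacting atoms in a ring of four.

B: What would make such a shift feasible at all?

A: The forecaster reasoned that an acyl-type carbon should migrate more readily than a saturated group. N2 could attack C3 with its lone pair, and the carbonyl oxygen would accept electron density. The transition state should then look like a tetrahedral adduct at C3 more than a pure pericyclic array.

B: Would the substituents help?

A: The amino groups on N2 and C3 should push electron density into the system, and the emerging imine character at C5-N4 should also give some stabilisation.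

B: And what would the price be?

A: Breaking C5-C3 with no leaving group to assist should cost energy, and the four-atom ring should add to that cost. The forecaster concluded that the barrier should lie above ordinary acyl transfer and under that of a saturated migrating group.

B: What geometry would go with that?

A: The forecaster pictured C3-N2 stretched past a normal single bond and C5-C3 lengthened past its value in the reactant. Both partial bonds should have comparable extension. The forecaster concluded that the transition state should stand centrally on the path.

B: Then let us turn to the calculation. On what footing do its energies stand?

A: What follows is electronic energy at ωB97M-V/def2-TZVP on geometries from B3LYP-D3(BJ)/def2-SVP in the gas phase wherever nothing else is named, with each barrier counted from the minimum at the reactant end of the path.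

B: How high is the climb?

A: The calculation gives a barrier of 72.8 kcal/mol in electronic energy above the minimum at the reactant end of the path at ωB97M-V/def2-TZVP//B3LYP-D3(BJ)/def2-SVP in the gas phase. The blind forecast of 39.0 kcal/mol for the barrier in electronic energy above the minimum at the reactant end of the path at ωB97M-V/def2-TZVP//B3LYP-D3(BJ)/def2-SVP in the gas phase lies 33.8 kcal/mol under the calculated value.

B: And how do the two ends compare?

A: Between `N/N=N/CC(N)=O` and `C=NN(N)C(N)=O` stands a reaction energy of 17.3 kcal/mol in electronic energy between the minima at the two ends of the path at ωB97M-V/def2-TZVP//B3LYP-D3(BJ)/def2-SVP in the gas phase.

B: Does anything lie between those ends?

A: The path runs in one stage.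

B: Now the new bond.

A: The optimised structures have C3-N2 at 1.42 Å at the product end of the path and C3-N2 at 1.84 Å at the transition state. The forecast of 1.90 Å for C3-N2 is 0.06 Å longer than the calculated value and counts as a hit.

B: And the bond that breaks?

A: Its starting point is C5-C3 at 1.53 Å at the reactant end of the path, and the saddle point has C5-C3 at 2.15 Å at the transition state. The forecast of 2.02 Å for C5-C3 is 0.13 Å shorter than the calculated value and counts as a hit.

B: What about the electrons in these bonds? How are they counted?

A: The bond orders are of Wiberg's kind, in the IAO basis and the charges are IAO charges, at B3LYP-D3(BJ)/def2-SVP. The saddle point carries a bond order of 0.49 for C3-N2 at the transition state and a bond order of 0.37 for C5-C3. Along the chain it has a bond order of 1.33 for C5-N4 and a bond order of 1.52 for N2-N4.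

B: What do the two carbons carry?

A: The calculation places 0.43 e on C3 at the reactant end of the path and 0.40 e on C3 at the transition state. For the methylene carbon it has -0.19 e on C5 at the reactant end of the path and -0.30 e on C5 at the transition state.

B: How far along is each of the two main bonds?

A: C3-N2 has made 46% of its change in bond order, and C5-C3 has made 61% of its change in bond order. On average the two forming and breaking bonds stand at 54% of their change in bond order.

B: So what is the look of the transition state?

A: The blind forecast that the transition state would be central holds: the transition state is central.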